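`C[C:7](=[O:6])[C@@H:8](c1ccncc1)[SiH:9](C)C>>C/[C:7]([O:6][SiH:9](C)C)=[CH:8]\c1ccncc1`

`COC(OC)[C@@H:8]([C:7](C)=[O:6])[SiH:9](C)C>>COC(OC)/[CH:8]=[C:7](\C)[O:6][SiH:9](C)C`

Each of the two reactions drawn here, read from left to right, is a 1,3-shift of a silyl group from carbon to oxygen.

The single change between the two structures is the group on C8: the 4-pyridyl member carries a pyridine ring there, joined through the ring carbon opposite the ring nitrogen, and the dimethoxymethyl member carries a carbon bearing one hydrogen and two methoxy groups. Everything else is common to both reactants. Each is a ketone in which C7 bears a methyl group and a double bond to O6. C7 is bonded to C8, which also holds one hydrogen and Si9. Si9 bears two methyl groups and one hydrogen. In both reactions the Si9-O6 bond forms and the Si9-C8 bond breaks. The C7-O6 bond drops to a single bond, and the C8-C7 bond rises to a double bond. The varied group thus sits directly on C8, an atom of the breaking bond, and next to C7. It stands two bonds from Si9 and three from O6. Each product is a silyl enol ether: O6 links C7 to Si9, C7 retains its methyl group, and C8 retains its hydrogen and the varied group.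

Which barrier is the lower is said only for gaps over 1.0 kcal/mol; for either member a barrier is the height above the reactant at its lowest located minimum; both levels are asked on one set of geometries, optimised at B3LYP-D3(BJ)/def2-SVP; the barriers are told in electronic energy, in the gas phase.

The 4-pyridyl member comes to a barrier of 30.1 kcal/mol at B3LYP-D3(BJ)/def2-SVP, the dimethoxymethyl member to one of 33.3 kcal/mol: the two lie 3.2 kcal/mol apart, and the 4-pyridyl member has the lower barrier.

The barriers at ωB97M-V/def2-TZVP are 27.1 kcal/mol for the 4-pyridyl member and 30.3 kcal/mol for the dimethoxymethyl member; the 4-pyridyl member's is the lower by 3.2 kcal/mol.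

From B3LYP-D3(BJ)/def2-SVP to ωB97M-V/def2-TZVP the 4-pyridyl member's barrier moves by -3.0 kcal/mol and the dimethoxymethyl member's by -3.0 kcal/mol: taken as the dimethoxymethyl member's barrier less the 4-pyridyl member's, the gap is +3.2 kcal/mol before the change and after, no move to the tenth.

With 196 pairs of 185 reactions of this class counted, the sizes of the moves have these medians: 3.4 kcal/mol for a barrier, 0.4 kcal/mol for a gap; for eight of ten gaps the move is 0.8 kcal/mol or less; among the 127 pairs with a called gap at B3LYP-D3(BJ)/def2-SVP the order is the same at ωB97M-V/def2-TZVP for 117, the other way round for none and too close to call for 10; this pair is one of those counted.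

As for a further pair of this class, carry the gap over from B3LYP-D3(BJ)/def2-SVP to ωB97M-V/def2-TZVP unchanged and allow 0.8 kcal/mol, which covers eight cases of ten; a barrier by itself moves by 3.4 kcal/mol in the median, at least twice as far as a gap (0.4 kcal/mol); the 0.8 kcal/mol comes from the spread of the gaps' moves and holds nothing of the error of either level.

Worked on this pair: a move of 0.0 kcal/mol, within the 0.8 kcal/mol that eight of ten keep; the 4-pyridyl member has the lower barrier at B3LYP-D3(BJ)/def2-SVP and at ωB97M-V/def2-TZVP alike: the order holds.

How often such an estimate holds was counted on some computed cases of the class; for further cases it may hold less often.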